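Notes to self, the reaction as drawn: `c1c(cccc1)CCCNc1nc(C(=O)N)c[n:8]c1.[CH3:1][Br:2]>>C(=O)(N)c1nc(c[n+:8]([CH3:1])c1)NCCCc1ccccc1.[Br-:2]`. N8 sits in a six-membered ring that holds one other ring nitrogen, and both ring neighbours of N8 carry hydrogen. Beyond those neighbours stand the substituents: the carboxamide group on one side, on the other the amino nitrogen of a chain that ends in a phenyl ring. C1 carries three hydrogens and Br2. In the product N8 bears C1 and a formal positive charge, and Br2 is a bromide anion. So N8-C1 forms and C1-Br2 breaks. The step is a displacement of halide from an alkyl halide by a pyridine-type nitrogen.

How high is the saddle point? And which number deserves the name barrier: in which kind of energy, and counted from which zero? Convention for these notes: barriers count from the separated molecules, as gas-phase electronic energy, except where stated. The geometries and energies were obtained with OrbMol v2, which is a neural network potential. On that convention this step has a barrier that comes to 28.7 kcal/mol in electronic energy above the separated molecules. One initial conformer underlies the barrier.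

Now the kind of energy. The next kind on hand treats low modes after Grimme. Each vibration's entropy is placed between that of a harmonic oscillator and that of a free rotor, with the weight shifting toward the rotor as the vibration softens, while zero-point energy and enthalpy stay harmonic. On that footing the step shows a barrier that comes to 40.6 kcal/mol in free energy (298 K and 1 atm, Grimme's treatment of low modes) above the isolated molecules. The barrier from the separate molecules grows by 11.9 kcal/mol as free energy takes the place of electronic energy.

Now the zero. Two partners offer two references: the molecules apart, and the minimum that the pair forms. What does the second reference give? The step then has a barrier that comes to 34.4 kcal/mol in electronic energy above the partners' complex. The electronic barrier is 5.7 kcal/mol higher from the complex of the two partners than from the separated molecules. And the same reference on the other kind of energy? There the step has a barrier that comes to 35.4 kcal/mol in free energy above the complex of both partners. The potential stands in for ωB97M-V/def2-TZVPD.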